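`C[C@@H]1[C@@H](C)[C@H:9]2[CH:4]=[N:3][C@:5]1(C)[N:6]=[N:2]2>>C[C@@H]1[C@@H](C)[CH:9]=[CH:4][N:3]=[C:5]1C.[N:2]#[N:6]`

`C[C@@H]1[C@@H]([N+](=O)[O-])[C@:5]2(C)[N:3]=[CH:4][C@H:9]1[N:2]=[N:6]2>>C[C@@H]1[C@@H]([N+](=O)[O-])[C:5](C)=[N:3][CH:4]=[CH:9]1.[N:2]#[N:6]`

The pair shown is made of two reactions of a single class: from left to right as drawn, a retro-Diels-Alder loss of dinitrogen from the bridged adduct of an azine and an alkene or allene each time.

Same core on the left in the methyl member and the nitro member: a bridged bicycle with C5 and C9 as bridgeheads, joined by three two-atom bridges. One bridge is N3 and C4, double-bonded to each other, with N3 on C5 and C4 on C9. The second is N6 and N2, also double-bonded, with N6 on C5 and N2 on C9. The third is a pair of unlabelled ring carbons. C5 also carries a methyl group. The right-hand side of each reaction holds two molecules: dinitrogen, built from N2 and N6, and a six-membered ring of C5, N3, C4, C9 and the two unlabelled carbons. Gone on the right are C5-N6 and N2-C9. New on the right are a triple bond N6-N2, a double bond C5-N3 and a double bond C9-C4, and C4-N3 drops to a single bond. The one changed group stands on the unlabelled carbon bonded to C5: a methyl group in the methyl member, a nitro group in the nitro member. That places it next to C5 on both sides of the reaction, with C5 a bridgehead on the left and the carbon end of the C5-N3 double bond on the right.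

Both reaction energies are defined alike: the difference between the separate, relaxed molecules of the two sides, with the left-hand side subtracted; only the medium changes; the reaction energies stay electronic and at B3LYP-D3(BJ)/def2-SVP; reaction energies are ranked with their signs, the more negative being the lower, and not ranked at 1.0 kcal/mol or less apart; the four numbers rest on the structures optimised in the gas phase.

For the reaction energy in the gas phase the calculation returns -31.5 kcal/mol for the methyl member and -33.6 kcal/mol for the nitro member; the nitro member's reaction energy is the lower of the two, by 2.1 kcal/mol.

In a conductor-like polarizable continuum model of acetonitrile the reaction energy of the methyl member is -29.0 kcal/mol and that of the nitro member -30.1 kcal/mol: the nitro member is lower in reaction energy by 1.1 kcal/mol.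

The difference, the nitro member's reaction energy less the methyl member's, is itself a reaction energy: that of a formal exchange, the nitro member's reaction run forwards and the methyl member's run backwards.

From the gas phase to the conductor-like model of acetonitrile, +2.5 kcal/mol is the shift of the methyl member's reaction energy and +3.5 kcal/mol that of the nitro member's; that takes the difference from -2.1 kcal/mol to -1.1 kcal/mol: a change of 1.0 kcal/mol.

Within the class (604 counted pairs from 484 reactions), a pair's difference changes by a median of 0.3 kcal/mol, against 2.4 kcal/mol for a reaction energy alone, both as sizes; in eight pairs out of ten the change is 0.8 kcal/mol or less; 280 pairs can be ranked in the gas phase, and in the conductor-like model of acetonitrile the ranking is unchanged in 232, reversed in none and lost, as too close, in 48; this pair is part of that count.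

For a pair of the class that was not counted, carry the difference in the gas phase over unchanged; eight times out of ten the difference in the conductor-like model of acetonitrile lies within 0.8 kcal/mol of that; the ranking is kept in 232 of 280 ranked pairs; single reaction energies are shifted at least twice as much, 2.4 kcal/mol against 0.3 kcal/mol in the median; the 0.8 kcal/mol reflects how the differences scatter, not how accurate the continuum model is.

This pair's own difference changes by 1.0 kcal/mol between the two settings, outside the rule's 0.8 kcal/mol; the nitro member stays the lower member, in the gas phase and in the conductor-like model of acetonitrile.

How often such an estimate holds was counted on some computed cases of the class; for further cases it may hold less often.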